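For the step `N#Cc1ccc(-c2ccc[c:9]([N+:2]#[C-:1])c2)cc1>>N#Cc1ccc(-c2ccc[c:9]([C:1]#[N:2])c2)cc1`, which bonds change between the labelled atoms, how high is the barrier, and what is to be allowed for on a next step of the same class? The step drawn here, read from left to right, is a rearrangement of an isocyanide to a nitrile.

C9-C1 forms and C9-N2 breaks. These two changes share one atom, the ring carbon C9. In the reactant, C9 belongs to a benzene ring and bears the isocyanide group through N2. That group has two atoms, N2 and the terminal atom C1, joined by a triple bond. As drawn, N2 carries a formal positive charge and C1 a formal negative charge. N2 has two neighbours, C9 and C1, while C1 has N2 alone. The triple bond between C1 and N2 is drawn on both sides of the reaction.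

The ring that holds C9 has six carbon atoms. Both ring neighbours of C9 are unlabelled carbons, and C9 bears no hydrogen. Counting round the ring from C9, the next carbon but one carries the second benzene ring, so the two substituents on this ring stand meta to each other. The second ring also has six carbon atoms and carries a cyano group para to the link between the rings. No labelled atom lies in that ring.

In the product, C1 bears C9 and N2, N2 is the terminal atom, and neither carries a formal charge, so each ring now bears a cyano group.

The geometries come from B3LYP-D3(BJ)/def2-SVP; the barriers, electronic energies in the gas phase, count from the reactant at its lowest located minimum. This step's barrier reads 41.9 kcal/mol at B3LYP/def2-SVP and 42.2 kcal/mol at B3LYP-D3(BJ)/def2-SVP, a move by +0.3 kcal/mol. In its class, 192 steps computed alike, the same change comes to +0.2 kcal/mol in the median and to between -0.1 kcal/mol and +0.4 kcal/mol in eight of ten: this step lies inside that span. Between B3LYP/def2-SVP and B3LYP-D3(BJ)/def2-SVP the class's median move is small, +0.2 kcal/mol: on a next step of this class computed alike it is the allowance that counts: 0.3 kcal/mol around the barrier at B3LYP/def2-SVP with the median added, as in eight of ten or more of these steps. This step's own sum, 42.1 kcal/mol, misses its barrier at B3LYP-D3(BJ)/def2-SVP by 0.1 kcal/mol: within the allowance.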